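Let us stand at the reactant end of the path and look at what is on the board. Here is the whole step: `C[Si](C)(C)[C@H:9]1[CH:6]=[CH:3][O:2]1>>C[Si](C)(C)/[CH:9]=[CH:6]/[CH:3]=[O:2]`.

As drawn, from left to right, this step is a four-electron ring opening of a 2H-oxete.

On the left we have a four-membered ring of one oxygen and three carbons. O2 is bonded to C3 and to C9. C3 and C6 share the ring's double bond. C9 carries the trimethylsilyl group and one hydrogen, and it is the stereocentre of the drawing. On the right the ring is gone, and we have an open chain that runs from the silicon through C9, C6 and C3 to O2.

Four changes separate the two drawings, and every bond of the ring has a part in them. O2-C9 breaks. O2-C3 rises to a double bond, C6-C9 rises to a double bond, and C3-C6 drops to a single bond.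

That leaves us some questions for the board. How many stages does the path have? Where along the stretch in which the bonds change does the transition state lie? How high is it? And how long is O2-C9 at points along the way?

We need two conventions before we write anything down. For the energies, unless something else is named, an energy here is an electronic energy at B3LYP-D3(BJ)/def2-SVP in the gas phase, and a barrier is counted from the minimum at the reactant end of the path. For the bonds, charges are IAO charges and bond orders are Wiberg bond orders in the IAO basis.

Now we walk along the path, and O2-C9 is the bond to watch. We note its length and bond order at a point on the climb, with the energy beside them. In the calculation, 24% into the stretch of the path in which the bonds change, the electronic energy at B3LYP-D3(BJ)/def2-SVP in the gas phase stands at 19.2 kcal/mol above the minimum at the reactant end of the path; O2-C9 is 1.81 Å long (bond order 0.78).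

Next we take up the shape of the whole path. The path has a single stage.

So where is the top of the climb? The calculation finds that the transition state lies at 53% of the stretch of the path in which the bonds change. Judged by how far the bond changes have come, the transition state is central.

How high is that saddle point? The barrier on the path's own energies is the number we want on the board, and the second number goes right next to it. Here we have a barrier in electronic energy above the minimum at the reactant end of the path at B3LYP-D3(BJ)/def2-SVP in the gas phase that comes to 25.3 kcal/mol. Beside it we write a barrier in electronic energy above the minimum at the reactant end of the path at ωB97M-V/def2-TZVP//B3LYP-D3(BJ)/def2-SVP in the gas phase that comes to 28.3 kcal/mol.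

Now we return to the breaking bond and ask where along the stretch it passes the middle of its change. O2-C9 reaches half of its change at 56% of the stretch of the path in which the bonds change.

Then we look again at O2-C9 and at the energy beside it, on the product side of the saddle point. On the computed path, 94% into the stretch of the path in which the bonds change, the electronic energy at B3LYP-D3(BJ)/def2-SVP in the gas phase stands at 12.5 kcal/mol above the minimum at the reactant end of the path; O2-C9 is 2.25 Å long (bond order 0.15).

The point at 94% of that stretch is not the path's end: its energy stands 41.6 kcal/mol above the minimum at the product end of the path. For the whole step we write down a -29.1 kcal/mol reaction energy in electronic energy between the minima at the two ends of the path at B3LYP-D3(BJ)/def2-SVP in the gas phase.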